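`[Au+:1]<-1(<-[C:2](#[C:5]1c1c([NH2:6])c(C(N2CCCCC2)=[O:4])cc(Br)c1)C)<-[C:7]1N(C=CN1C(C)C)C(C)C`

The bromine and the piperidine amide on the benzene ring stay in place on both sides of the step, and the methyl group stays on C2: `[Au+:1]<-1(<-[C:2](#[C:5]1c1c([NH2:6])c(C(N2CCCCC2)=[O:4])cc(Br)c1)C)<-[C:7]1N(C=CN1C(C)C)C(C)C>>[Au:1](<-[C:7]1N(C(C)C)C=CN1C(C)C)[C:5]1c2cc(Br)cc(c2[NH2+:6][C:2]=1C)C(N1CCCCC1)=[O:4]`. The step is the closure of a five-membered ring by a neighbouring heteroatom on a gold-bound alkyne. Arrows mark ligand atoms that lend electrons to the metal, and arrows from neighbouring carbons stand together for one side-on hold. A neural network potential named OrbMol v2 provided the energies and structures. At the start Au1 carries a diisopropyl imidazolylidene carbene. Beside the carbene, the alkyne C2-C5 lies on the same gold atom. C5 bears the benzene ring, and the ring carbon next to that position bears the amine N6, with H6 among its hydrogens. The neighbouring ring carbon on the far side of the amine bears the amide, whose carbonyl oxygen is O4. As the drawing has it, C2-N6 forms, and Au1-C2 breaks. In the product, C5 alone stays on Au1, C2 and C5 belong to a new five-membered ring with N6 and the benzene carbons, and N6 is an ammonium nitrogen. The system is a cation with one charge, computed without a counterion.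

The drawing leaves several questions open. How far apart are N6 and C2 at the saddle, and how much of its hold on C2 has gold kept by then? How does gold settle on C5, and what becomes of the alkyne as it bends? Does the carbene keep its seat on gold, in line with C5? Does H6 stay near O4 throughout? How much does the passage cost, and where does the step finish?

The forming and breaking bonds come first. C2-N6 passes from 2.31 Å in the transition state to 1.50 Å at the end, and Au1-C2 is 2.71 Å at the saddle point, against 2.25 Å at the start and 3.07 Å at the end. Au1-C5 moves from 2.25 Å through 2.09 Å at the transition state to 2.05 Å, while at the start the angle Au1-C5-C2 is 74°, at the saddle point 105°, at the end 129°. At the start C5-C2 is 1.23 Å, at the transition state 1.26 Å, at the end 1.34 Å. At the start Au1-C7 is 2.05 Å, at the transition state 2.05 Å, at the end 2.06 Å, and the angle C7-Au1-C5 is 175° at the transition state and 178° at the end. At the start H6···O4 is 2.0 Å, at the saddle point 2.0 Å, at the end 2.1 Å.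

OrbMol v2 approximates ωB97M-V/def2-TZVPD; a small network trained at this level on like steps corrected the electronic energies. The electronic energies hold no zero-point energy. The zero is the starting form, in gas-phase electronic energy. Between the start and the saddle point lies an 11.9 kcal/mol barrier. The barrier rests on a single initial conformer. The step ends 13.5 kcal/mol below its start, which leaves a return barrier of 25.4 kcal/mol.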